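Start with the drawing, `CC[N+:9](=[CH2:2])[O-:1].COC(=O)OC[C:4]#[CH:8]>>CC[N:9]1[CH2:2][C:4](COC(=O)OC)=[CH:8][O:1]1`, and look at what sits on the reacting ends. C2 is a bare methylene joined to N9, and N9 also carries an ethyl group and O1. On the other partner, C8 is the terminal alkyne carbon with its one hydrogen. C4 is the inner alkyne carbon, and it carries a methylene that leads on to a methyl carbonate group.

As drawn, from left to right, this step is a 1,3-dipolar cycloaddition of a nitrone to an alkyne.

C2-C4 and O1-C8 are the two bonds that form, and C2-N9 drops to a single bond. The product carries a ring of five atoms: N9, C2, C4, C8 and O1.

The forecaster reasoned that the carbonate was unconjugated with the triple bond and would pull only weakly. It expected an essentially unactivated alkyne. The forecaster argued that the nitrone would lose conjugation and that the linear alkyne would have to bend toward the ring, both at a cost in energy. The forecaster thought the open methylene end would help. For the overall step, the forecaster reasoned that trading a triple bond and a carbon-nitrogen double bond for two single bonds and a ring double bond should release energy. It argued that the ring double bond would be strong and that the pi bond given up would be weak.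

To put a number on the climb, here the level is ωB97M-V/def2-TZVP//B3LYP-D3(BJ)/def2-SVP in the gas phase, energies are told in electronic energy and a barrier is measured from the separated molecules, save where something else is named. The calculation gives an 11.3 kcal/mol barrier at ωB97M-V/def2-TZVP//B3LYP-D3(BJ)/def2-SVP in the gas phase, in electronic energy, above the separated molecules. The blind forecast of 14.0 kcal/mol for the barrier in electronic energy above the separated molecules at ωB97M-V/def2-TZVP//B3LYP-D3(BJ)/def2-SVP in the gas phase lies 2.7 kcal/mol over the calculated value.

A chemist can also count from the pair once it has settled into a complex, the minimum at the reactant end of the path. Counted that way, the saddle point stands at an 18.5 kcal/mol barrier at ωB97M-V/def2-TZVP//B3LYP-D3(BJ)/def2-SVP in the gas phase, in electronic energy, above the complex of the two partners.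

The method that produced the geometries also gives the gap between the two starting points. Counted from the complex of the two partners the barrier in electronic energy at B3LYP-D3(BJ)/def2-SVP in the gas phase is 9.7 kcal/mol higher than counted from the separated molecules. One caution: in a basis of this size each partner borrows the other's basis functions once the two are close, which lowers the complex and the transition state by a few kcal/mol against the separated molecules (basis-set superposition).

Now hold the structures fixed and change only the method. Keeping the structures of the saddle point and of the minima on both sides as B3LYP-D3(BJ)/def2-SVP gave them, the barrier in electronic energy above the separated molecules in the gas phase is 5.7 kcal/mol at B3LYP-D3(BJ)/def2-SVP, 12.4 kcal/mol at M06-2X/def2-TZVP, 4.3 kcal/mol at PBE0-D3(BJ)/def2-SVP, 8.3 kcal/mol at ωB97X-D/def2-SVP and 11.3 kcal/mol at ωB97M-V/def2-TZVP.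

Taking the methods one at a time, in electronic energy in the gas phase, the change from B3LYP-D3(BJ)/def2-SVP to M06-2X/def2-TZVP//B3LYP-D3(BJ)/def2-SVP raises the barrier, counted from the separated molecules, by 6.7 kcal/mol. For the next one, in electronic energy in the gas phase, the change from B3LYP-D3(BJ)/def2-SVP to ωB97X-D/def2-SVP//B3LYP-D3(BJ)/def2-SVP raises the barrier, counted from the separated molecules, by 2.6 kcal/mol. And for the third, in electronic energy in the gas phase, the change from B3LYP-D3(BJ)/def2-SVP to PBE0-D3(BJ)/def2-SVP//B3LYP-D3(BJ)/def2-SVP lowers the barrier, counted from the separated molecules, by 1.4 kcal/mol.

That leaves where the step leads, the finished five-membered ring.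

The path ends with a reaction energy of -45.1 kcal/mol at ωB97M-V/def2-TZVP//B3LYP-D3(BJ)/def2-SVP in the gas phase, in electronic energy, between the minima at the two ends of the path. The starting method has a reaction energy of -43.8 kcal/mol at B3LYP-D3(BJ)/def2-SVP in the gas phase, in electronic energy, between the minima at the two ends of the path. The two sides show a reaction energy of -52.2 kcal/mol at ωB97M-V/def2-TZVP//B3LYP-D3(BJ)/def2-SVP in the gas phase, in electronic energy, between the separate, relaxed molecules of the two sides. The blind forecast of -42.0 kcal/mol for the reaction energy in electronic energy between the separate, relaxed molecules of the two sides at ωB97M-V/def2-TZVP//B3LYP-D3(BJ)/def2-SVP in the gas phase lies 10.2 kcal/mol over the calculated value.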